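The ring of reacting atoms at the saddle point has six atoms and the shape of a boat, and it belongs to this reaction: `CN(C)/[CH:7]=[CH:9]/[CH2:2][CH2:8]/[CH:3]=[CH:1]/C>>CN(C)[C@@H:7]([C@@H:1](C)[CH:3]=[CH2:8])[CH:9]=[CH2:2]`. Start on the left. C7 carries the dimethylamino group and a double bond to C9. C9 is bonded to the methylene carbon C2, C2 to the methylene carbon C8, and C8 to C3, and C3 is double-bonded to C1, which carries the methyl group. Both double bonds are drawn trans. The reactant is an open chain with two double bonds linked by a two-carbon bridge, and the nitrogen and the methyl group stand at the two ends of that stretch.

Now the right side. C7 still carries the nitrogen, C1 still carries the methyl group, and the two atoms are now bonded to each other. C7 keeps C9 as a neighbour, now in a vinyl group: C9 is double-bonded to C2, a terminal methylene. C1 keeps C3 in the same way, with C3 double-bonded to C8.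

Going through the two sides bond by bond gives the whole change. C1-C7 forms, joining the two ends of the stretch. C8-C2 breaks, which cuts the bridge. C3-C8 rises to a double bond and C2-C9 rises to a double bond, while C1-C3 drops to a single bond and C9-C7 drops to a single bond. One bond between carbons is made, one is lost, and the double bonds stay two in number, each moved one atom along the chain. Walking round the ring of the saddle point gives C1, C3, C8, C2, C9 and C7, with C7 next to C1 again. The nitrogen stands outside that ring, attached at C7, and so does the methyl group at C1. Nothing leaves and nothing joins: reactant and product have the same atoms. The product is branched at the new bond, with a terminal double bond on each side, and C7 and C1 are now stereocentres, each drawn with a defined configuration.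

No structure was relaxed in a solvent: each number there rests on single points at the gas-phase geometries and is set against the gas phase; energies are electronic, at B3LYP-D3(BJ)/def2-SVP, the barrier counted from the minimum at the reactant end of the path; 0.5 kcal/mol or less counts as about the same. For this step the calculation gives a barrier of 42.1 kcal/mol in the gas phase. In the conductor-like model acetonitrile lowers the barrier by 0.4 kcal/mol and toluene lowers it by 0.2 kcal/mol: both count as about the same as in the gas phase. In SMD acetonitrile raises the barrier by 0.4 kcal/mol and toluene raises it by 0.8 kcal/mol: the first counts as about the same as in the gas phase. The two continuum models part most for toluene: SMD gives a barrier 1.0 kcal/mol higher than the conductor-like model. The charges are IAO charges. The labelled atoms are the carbons from C7 along the chain to C1 as drawn, namely C7, C9, C2, C8, C3 and C1: at them C1-C7 forms, C8-C2 breaks, C3-C8 and C2-C9 rise to double bonds, and C1-C3 and C9-C7 drop to single bonds. The labelled atoms bear about as much charge, whatever its sign, at the transition state as at the reactant end of the path. In every 100 steps computed alike whose labelled atoms bear about as much charge, signs aside, at the transition state, acetonitrile in the conductor-like model lowers the barrier in 51, raises it in 16 and leaves it about the same in 33: this step belongs to the 33 with about the same barrier; in SMD acetonitrile leaves this step's barrier about the same. B3LYP-D3(BJ)/def2-SVP puts this step's gas-phase barrier too low: on the same geometries ωB97M-V/def2-TZVP gives 50.7 kcal/mol.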